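What does "the barrier" mean for the step `C[C:2]1=[C:1](C)[C@H:8](c2cccnc2)[C:3]1=O>>C[C:2](/[C:1](C)=[CH:8]\c1cccnc1)=[C:3]=O`, given that one saddle point can be quoted as several numbers, all correct?

The reactant is a ketone built on a four-membered ring. C3 is its carbonyl carbon, and its ring neighbours are C2 and C8. C2 bears a methyl group, and C8 bears a hydrogen and a pyridine ring. C1 bears the second methyl group and is joined to C2 by the double bond of the ring. From the structures on the two sides of the arrow, C3-C8 breaks, C3-C2 rises to a double bond, C1-C8 rises to a double bond and C2-C1 drops to a single bond. The step drawn here, read from left to right, is an electrocyclic ring opening of a cyclobutenone to a vinylketene.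

How high does the saddle point of this step stand? How does that figure move with the kind of energy, with the level of theory and with the medium?

The setting, unless another is named: electronic energy, ωB97M-V/def2-TZVP//B3LYP-D3(BJ)/def2-SVP, the gas phase; a barrier is measured from the minimum at the reactant end of the path. The calculation finds a barrier of 30.7 kcal/mol in electronic energy above the minimum at the reactant end of the path at ωB97M-V/def2-TZVP//B3LYP-D3(BJ)/def2-SVP in the gas phase.

Zero-point energy is the vibrational energy that a molecule retains even at absolute zero. With that term included, the step has a barrier of 29.0 kcal/mol in electronic energy with zero-point energy above the minimum at the reactant end of the path at ωB97M-V/def2-TZVP//B3LYP-D3(BJ)/def2-SVP in the gas phase. Passing to enthalpy gives a barrier of 29.0 kcal/mol in enthalpy above the minimum at the reactant end of the path at ωB97M-V/def2-TZVP//B3LYP-D3(BJ)/def2-SVP in the gas phase. The harmonic treatment then brings a barrier of 29.3 kcal/mol in free energy (harmonic, 1 atm) above the minimum at the reactant end of the path at ωB97M-V/def2-TZVP//B3LYP-D3(BJ)/def2-SVP in the gas phase. Treating the low modes apart yields a barrier of 29.0 kcal/mol in free energy (low modes after Grimme, 1 atm) above the minimum at the reactant end of the path at ωB97M-V/def2-TZVP//B3LYP-D3(BJ)/def2-SVP in the gas phase. With the other standard state, the two treatments give a barrier of 29.3 kcal/mol in free energy (harmonic, 1 M) above the minimum at the reactant end of the path at ωB97M-V/def2-TZVP//B3LYP-D3(BJ)/def2-SVP in the gas phase and a barrier of 29.0 kcal/mol in free energy (low modes after Grimme, 1 M) above the minimum at the reactant end of the path at ωB97M-V/def2-TZVP//B3LYP-D3(BJ)/def2-SVP in the gas phase.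

The level that supplied the geometries offers the same passage between kinds of energy. Going from electronic energy to electronic energy with zero-point energy at B3LYP-D3(BJ)/def2-SVP in the gas phase lowers the barrier, counted from the minimum at the reactant end of the path, by 1.7 kcal/mol. Going from electronic energy to free energy (low modes after Grimme, 1 atm) at B3LYP-D3(BJ)/def2-SVP in the gas phase lowers the barrier, counted from the minimum at the reactant end of the path, by 1.7 kcal/mol.

Now the geometries stay in place and the method of the energy is exchanged. One set of structures, the saddle point and the minima on both sides as optimised at B3LYP-D3(BJ)/def2-SVP, gives a barrier in electronic energy above the minimum at the reactant end of the path in the gas phase of 26.6 kcal/mol at B3LYP-D3(BJ)/def2-SVP, 25.4 kcal/mol at B3LYP-D3(BJ)/def2-TZVP, 29.8 kcal/mol at M06-2X/6-311+G(d,p), 29.5 kcal/mol at M06-2X/def2-TZVP and 30.7 kcal/mol at ωB97M-V/def2-TZVP. Each of these can be set against the level of the geometry. With B3LYP-D3(BJ)/def2-SVP as the reference, B3LYP-D3(BJ)/def2-TZVP//B3LYP-D3(BJ)/def2-SVP gives a barrier, counted from the minimum at the reactant end of the path, that is 1.2 kcal/mol lower, in electronic energy in the gas phase. With B3LYP-D3(BJ)/def2-SVP as the reference, M06-2X/6-311+G(d,p)//B3LYP-D3(BJ)/def2-SVP gives a barrier, counted from the minimum at the reactant end of the path, that is 3.2 kcal/mol higher, in electronic energy in the gas phase. With B3LYP-D3(BJ)/def2-SVP as the reference, M06-2X/def2-TZVP//B3LYP-D3(BJ)/def2-SVP gives a barrier, counted from the minimum at the reactant end of the path, that is 2.9 kcal/mol higher, in electronic energy in the gas phase.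

Two solvents, each in two continuum models, complete the comparison. Going from the gas phase to a conductor-like polarizable continuum model of acetonitrile at B3LYP-D3(BJ)/def2-SVP, in electronic energy, raises the barrier, counted from the minimum at the reactant end of the path, by 1.2 kcal/mol. Going from the gas phase to the SMD (solvation model based on density) continuum model of acetonitrile at B3LYP-D3(BJ)/def2-SVP, in electronic energy, raises the barrier, counted from the minimum at the reactant end of the path, by 1.4 kcal/mol. Going from the gas phase to a conductor-like polarizable continuum model of toluene at B3LYP-D3(BJ)/def2-SVP, in electronic energy, moves the barrier, counted from the minimum at the reactant end of the path, by 0.7 kcal/mol, which counts as about the same. Going from the gas phase to the SMD (solvation model based on density) continuum model of toluene at B3LYP-D3(BJ)/def2-SVP, in electronic energy, raises the barrier, counted from the minimum at the reactant end of the path, by 1.1 kcal/mol.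

Where does the step lead? It has a 4.3 kcal/mol reaction energy in electronic energy between the minima at the two ends of the path at B3LYP-D3(BJ)/def2-SVP in the gas phase. It also has a 6.4 kcal/mol reaction energy in electronic energy between the minima at the two ends of the path at ωB97M-V/def2-TZVP//B3LYP-D3(BJ)/def2-SVP in the gas phase.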